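`C=[C:3](OC(C)=[C:8]=[O:1])[CH2:2][OH:4]`

I start with the ring of reacting atoms at the saddle point. It has six members: O1, C8, C3, C2, O4 and H4. I trace it on the labelled reactant, `C=[C:3](OC(C)=[C:8]=[O:1])[CH2:2][OH:4]`. C8 is the central carbon of the ketene end and carries O1. C3 is an alkene carbon, linked to C8's neighbour through the ether oxygen. C3 also bears the hydroxymethyl group, which is C2, O4 and H4.

Now I go round the ring and fix each change. C3-C8 forms. C2-C3 breaks. O4-H4 breaks, and O1-H4 forms. C2-O4 rises to a double bond. C8-O1 drops to a single bond. That is two bonds made and two bonds broken.

What comes out? C2 and O4 leave as `C=O`. The rest is `C=[C:3]1OC(C)=[C:8]1[OH:1]`, a four-membered ring with an oxygen in it, an outside methylene group and the new hydroxyl group on C8.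

The saddle point and the minima on both sides were optimised at B3LYP-D3(BJ)/def2-SVP. The other levels are single points on those structures. My questions are plain. How high is the barrier at the level of the geometries? What does each of the other levels make of it? By how much does the number move?

I need a convention before any energy: unless something else is named, an energy here is an electronic energy at B3LYP-D3(BJ)/def2-SVP in the gas phase, and a barrier is counted from the minimum at the reactant end of the path.

Now the barriers: keeping the structures of the saddle point and of the minima on both sides as B3LYP-D3(BJ)/def2-SVP gave them, the barrier in electronic energy above the minimum at the reactant end of the path in the gas phase is 52.3 kcal/mol at B3LYP-D3(BJ)/def2-SVP, 52.9 kcal/mol at B3LYP/def2-SVP and 57.6 kcal/mol at M06-2X/def2-TZVP.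

The reaction energies come next. The calculation finds a reaction energy of 15.7 kcal/mol in electronic energy between the minima at the two ends of the path at B3LYP-D3(BJ)/def2-SVP in the gas phase. Beside it stands a reaction energy of 14.2 kcal/mol in electronic energy between the minima at the two ends of the path at B3LYP/def2-SVP//B3LYP-D3(BJ)/def2-SVP in the gas phase. I also note a reaction energy of 16.8 kcal/mol in electronic energy between the minima at the two ends of the path at M06-2X/def2-TZVP//B3LYP-D3(BJ)/def2-SVP in the gas phase.

Now the shifts. At B3LYP-D3(BJ)/def2-SVP, in electronic energy, the D3(BJ) dispersion term moves the barrier, counted from the minimum at the reactant end of the path, by 0.6 kcal/mol, which counts as about the same. Going from B3LYP-D3(BJ)/def2-SVP to M06-2X/def2-TZVP//B3LYP-D3(BJ)/def2-SVP, in electronic energy in the gas phase, raises the barrier, counted from the minimum at the reactant end of the path, by 5.3 kcal/mol.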